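`O=[c:8]1[o:4][c:3](-c2ccc(C3CCC3)o2)[n:9][s:1]1`

Notes to self on this ring. On C8 sits the exocyclic carbonyl oxygen, and on C3 sits a furan ring that carries a cyclobutyl group of its own. The reactant `O=[c:8]1[o:4][c:3](-c2ccc(C3CCC3)o2)[n:9][s:1]1` is a five-membered ring. C8 is bonded to O4 and S1, C3 is bonded to O4 and N9, and the N9-S1 link closes the ring.

The step as drawn: `O=[c:8]1[o:4][c:3](-c2ccc(C3CCC3)o2)[n:9][s:1]1>>O=[C:8]=[O:4].c1cc([C:3]#[N+:9][S-:1])oc1C1CCC1`.

As drawn, from left to right, this step is a loss of carbon dioxide from a 1,3,4-oxathiazol-2-one to a nitrile sulfide.

Two bonds break, C3-O4 and S1-C8. On the right of the arrow C8 and O4 sit in carbon dioxide, while C3, N9 and S1 stay joined in a chain with the furan on C3.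

From the structures alone, which of the two goes first? The forecaster judged S1-C8 the weaker bond, with a large soft sulfur on a carbonyl carbon. It reasoned that C3-O4 would cost more to break and would be repaid only once C3-N9 had tightened toward a triple bond. S1-C8 was therefore expected to lengthen first, and C3-O4 was expected to cleave afterwards on the way down. The forecaster concluded that the path would run in two stages around a roughly central transition state. Both fragments were expected to gain stability only after a lot of bond reorganisation, and the forecaster guessed a value for the barrier on that ground.

Now the path. For what comes next, unless something else is named, an energy here is an electronic energy at B3LYP-D3(BJ)/def2-SVP in the gas phase, and a barrier is counted from the minimum at the reactant end of the path. Also, by bond order is meant the Wiberg bond order in the IAO basis.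

Watch C3-O4 and S1-C8: at 26% of the stretch of the path in which the bonds change the electronic energy at B3LYP-D3(BJ)/def2-SVP in the gas phase is 26.8 kcal/mol above the minimum at the reactant end of the path, with C3-O4 at 1.77 Å (bond order 0.62), S1-C8 at 2.00 Å (0.78).

Where on the path does the transition state lie? The transition state comes at 48% of the stretch of the path in which the bonds change. On its position, the blind forecast that the transition state would be central does not hold: judged by how far the bond changes have come at the transition state, 61% on average (under 40% early, over 60% late), the transition state is late; the per cent of the stretch says where it lies on the way, which is another measure.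

Do the bonds change together or one after the other? The blind forecast that S1-C8 would change before C3-O4 along the path does not hold: along the path C3-O4 changes before S1-C8. In numbers, C3-O4 is half changed at 32% of the stretch of the path in which the bonds change, and S1-C8 is half changed at 49% of that stretch. The blind forecast that the path would run in two stages does not hold: along the path the bonds change in one stage.

How high is the transition state? The calculation gives a barrier in electronic energy above the minimum at the reactant end of the path at ωB97M-V/def2-TZVP//B3LYP-D3(BJ)/def2-SVP in the gas phase that comes to 42.2 kcal/mol. The path itself has a barrier in electronic energy above the minimum at the reactant end of the path at B3LYP-D3(BJ)/def2-SVP in the gas phase that comes to 34.6 kcal/mol. The blind forecast of 32.0 kcal/mol for the barrier in electronic energy above the minimum at the reactant end of the path at B3LYP-D3(BJ)/def2-SVP in the gas phase was 2.6 kcal/mol too low.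

Back to C3-O4 and S1-C8: at 74% of the stretch of the path in which the bonds change the electronic energy at B3LYP-D3(BJ)/def2-SVP in the gas phase is 28.0 kcal/mol above the minimum at the reactant end of the path, with C3-O4 at 2.30 Å (bond order 0.06), S1-C8 at 2.43 Å (0.26).

The point at 74% of that stretch is not the path's end: its energy stands 20.4 kcal/mol above the minimum at the product end of the path. The step comes with a 7.6 kcal/mol reaction energy in electronic energy between the minima at the two ends of the path at B3LYP-D3(BJ)/def2-SVP in the gas phase. With the geometries unchanged, a better level, ωB97M-V/def2-TZVP, gives this step a reaction energy of +17.4 kcal/mol.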